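Look at the step I have put on the board: `c1(Oc2ccc3c(CCN([CH2:1]3)C)c2)ccccc1.O=C1[N:8](C(=O)c2ccccc21)[O:6]>>CN1CCc2c(ccc(c2)Oc2ccccc2)[CH:1]1.c1ccc2c(c1)C([N:8]([OH:6])C2=O)=O`.

The forecaster thought at once of the oxygen radical: the phthalimide oxyl should take H1 from C1. What did it have to go on? The forecaster had the structures, the changing bonds, the method and the questions, but no number.

So what should make this hydrogen easy to take? The forecaster judged C1 to be doubly activated by the arene and the amine nitrogen. It reasoned that the radical forming there would spread into the ring and gain from the nitrogen lone pair. That should leave the C1-H1 bond unusually weak, and the oxygen-hydrogen bond in the product should be moderately strong.

What about charge? The oxyl should be strongly electrophilic because of its two carbonyl groups, and the amine carbon should donate charge to it at the saddle point. Such charge transfer should push the barrier below what the driving force alone provides.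

Next, the forecaster reasoned that weak contacts would hold the partners, and that some of the electronic gain from association would be spent. Loss of the stretching zero-point energy should reduce the barrier, while a small entropy loss should add slightly to it. The forecaster concluded with one figure for the free energy barrier.

And the transition state? An exothermic transfer should place the hydrogen nearer C1 than O6. The forecaster reasoned that transfers between heavy atoms would stay fairly central. It guessed C1-H1 slightly shorter than H1-O6.

Now you leave the forecast and open the calculation.

The drawing shows a hydrogen atom transfer to the phthalimide N-oxyl radical.

The origin of both energies and geometries is a neural network potential named OrbMol v2. The potential aims to copy ωB97M-V with def2-TZVPD. Electronic energies were corrected by a small network trained on similar steps at the potential's target DFT level.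

One note before any energy: gas-phase free energy (Grimme's treatment of low modes, at 298 K and 1 atm) is meant, measured from the complex of the two partners.

Start with the balance: this step has an energy of reaction of -5.5 kcal/mol from the first minimum to the last, the products lying together as one complex.

How high is the climb? The computation gives a barrier of 9.7 kcal/mol. The blind forecast of 8.0 kcal/mol for the barrier lay 1.7 kcal/mol too low. The barrier is counted from one arrangement and conformer of the partners, and a lower one is not ruled out.

The N8-O6 bond belongs on the board too, with N8-O6 at 1.25 Å at the path's start, N8-O6 at 1.31 Å in the transition state and N8-O6 at 1.36 Å in the path's last minimum.

Now look at the hydrogen itself. The carbon side gives C1-H1 of length 1.11 Å at the reactant end and C1-H1 at 1.24 Å in the transition structure. The guess of 1.25 Å for C1-H1 turned out 0.01 Å too long.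

The oxygen side gives H1-O6 measuring 0.98 Å at the end of the path and H1-O6 at 1.38 Å in the transition structure. The guess of 1.30 Å for H1-O6 was 0.08 Å too short. The correction enters the electronic energy only, and the thermal terms are the potential's own.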